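`C/[N+:2]([CH2-:8])=[CH:9]\C.C[CH:3]=[CH2:5]>>C[N:2]1[CH2:8][C@H:3](C)[CH2:5][C@@H:9]1C`

`C/[N+:2]([CH2-:8])=[CH:9]\C.CO[CH:3]=[CH2:5]>>CO[C@@H:3]1[CH2:8][N:2](C)[C@H:9](C)[CH2:5]1`

One class holds both reactions shown: taken from left to right as drawn, either one is a 1,3-dipolar cycloaddition of an azomethine ylide to an alkene.

Swap the methyl group on C3 of the methyl member for a methoxy group and you have the methoxy member; that is the one change between the two drawings. On the left of each arrow stand two molecules: the same azomethine ylide, with its positive charge on N2 and its negative charge on C8, and an alkene with the double bond C5-C3. On the right stands one neutral molecule, a saturated ring of five atoms: N2, C8, C3, C5 and C9. The right-hand side has two bonds that the left-hand side lacks, C9-C5 and C8-C3. C9-N2 drops to a single bond, and C5-C3 drops to a single bond; no bond is gone altogether. The changed group sits directly on C3, an atom with a new bond, on both sides: on an alkene carbon at the left, on a ring carbon at the right, attached through its oxygen in the methoxy member.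

The four reaction energies are electronic energies, computed for the gas phase; lower means more negative or less positive, and a lower member is named only where the two differ by more than 1.0 kcal/mol; structures are not part of the comparison: reactants and products are those optimised at B3LYP-D3(BJ)/def2-SVP for both levels; one definition serves both members: right-hand side less left-hand side, taken between the separate, relaxed molecules of the two sides. The reaction energies at B3LYP-D3(BJ)/def2-SVP are -72.1 kcal/mol (the methyl member) and -67.6 kcal/mol (the methoxy member): a difference of 4.5 kcal/mol, and the methyl member lies lower. Taken at B3LYP-D3(BJ)/def2-TZVP, the reaction energy is -65.5 kcal/mol in the methyl member's case and -61.8 kcal/mol in the methoxy member's; the difference comes to 3.7 kcal/mol, and the lower value belongs to the methyl member. Run the methoxy member's reaction forwards and the methyl member's backwards, on paper: the energy of that exchange is the methoxy member's reaction energy less the methyl member's. Between B3LYP-D3(BJ)/def2-SVP and B3LYP-D3(BJ)/def2-TZVP the shifts in reaction energy are +6.6 kcal/mol for the methyl member, +5.8 kcal/mol for the methoxy member; that takes the difference from +4.5 kcal/mol to +3.7 kcal/mol: a change of 0.8 kcal/mol. In this class, where 603 pairs of 487 reactions are counted, a reaction energy shifts by 6.9 kcal/mol in the median, a difference by 0.5 kcal/mol (sizes only); eight in ten differences change by 1.1 kcal/mol at most; for the 488 pairs that can be ranked at B3LYP-D3(BJ)/def2-SVP, the ranking at B3LYP-D3(BJ)/def2-TZVP is the same in 441, reversed in none and too close to call in 47; the pairs counted for the class include this pair. In the case of one more pair from this class, take the difference at B3LYP-D3(BJ)/def2-TZVP to be its value at B3LYP-D3(BJ)/def2-SVP: within 1.1 kcal/mol of that value eight times out of ten; the ranking is kept in 441 of 488 ranked pairs; one reaction energy alone shifts by 6.9 kcal/mol in the median, at least double the 0.5 kcal/mol of a difference; the accuracy of either level is not what these counts test. Carried over unchanged, this pair's difference would be off by 0.8 kcal/mol, within the 1.1 kcal/mol allowed; the methyl member stays the lower member, at B3LYP-D3(BJ)/def2-SVP and at B3LYP-D3(BJ)/def2-TZVP.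

How often such an estimate holds was counted on some computed cases of the class; for further cases it may hold less often.

On the same geometries the more reliable ωB97M-V/def2-TZVP gives reaction energies of -77.8 kcal/mol for the methyl member and -74.2 kcal/mol for the methoxy member.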